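What do the drawn structures say before any number is asked for? To name the two molecules, partner A is `[CH:3]#[N+:6][CH2-:1]`, which bears C1, C3 and N6, and partner B is `O=C/[CH:9]=[CH:2]/C(F)(F)F`, which bears C2 and C9. In partner A a positively charged nitrogen, N6, sits between a terminal carbon drawn with a triple bond to it, C3, and a methylene carbon that carries the formal negative charge, C1. In partner B the alkene carbon C2 bears the trifluoromethyl group and the alkene carbon C9 bears the aldehyde group. The product `O=C[C@H:9]1[CH2:1][N:6]=[CH:3][C@@H:2]1C(F)(F)F` is a five-membered ring. To reach it, C3-C2 forms and C1-C9 forms, while C2-C9 drops to a single bond and C3-N6 drops to a double bond.

Two new bonds to two differently substituted carbons raise a question: how close has each pair of atoms come at the saddle point? In the optimised structure, with the aldehyde carbonyl group s-cis to the reacting C2-C9 double bond, C3-C2 at the transition state, 2.43 Å, is shorter than C1-C9, 2.84 Å.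

Does a difference in distance mean a difference in bonding? That needs a definition of bonding: charges are IAO charges and bond orders are Wiberg bond orders in the IAO basis, at B3LYP-D3(BJ)/def2-SVP. By that measure C3-C2 stands at 9% of its change in bond order at the transition state, and C1-C9 stands at 5% of its change in bond order. The calculation's own verdict on the pair is that at the transition state, C3-C2 and C1-C9 are about equally far along.

Where between the two ends of the path does this point lie? Judged by the bond orders, the transition state is early.

Which partner hands over electrons on the way there? The fragment charges tell that partner A has given up 0.21 e of charge at the transition state.

How high is the climb, and from where is it counted? For the energies, the level is ωB97X-D/def2-SVP//B3LYP-D3(BJ)/def2-SVP in the gas phase and the energies are given in free energy (harmonic, 1 M), unless something else is named; a barrier is counted from the complex of the two partners. The saddle point stands at a barrier in free energy (harmonic, 1 M) above the complex of the two partners at ωB97X-D/def2-SVP//B3LYP-D3(BJ)/def2-SVP in the gas phase that comes to 1.5 kcal/mol.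

And where does the step end once the ring is closed? The computed path closes with a -69.0 kcal/mol reaction energy in free energy (harmonic, 1 M) between the minima at the two ends of the path at ωB97X-D/def2-SVP//B3LYP-D3(BJ)/def2-SVP in the gas phase.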